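Before any calculation, a forecaster saw only the drawn structures and the bonds that change; it saw no energy, no length and no other number from the calculation. The reaction as drawn is `C/[N:6]=[N+:9](\C)[N-:1]C1CC1.N#C[C:4]#[C:7]C#N>>C[N:6]1[N:9](C)[N:1](C2CC2)[C:7](C#N)=[C:4]1C#N`. The step drawn here, read from left to right, is a 1,3-dipolar cycloaddition of an azimine to an alkyne. Partner A is `C/[N:6]=[N+:9](\C)[N-:1]C1CC1`, which bears N1, N6 and N9, and partner B is `N#C[C:4]#[C:7]C#N`, which bears C4 and C7.

In partner A three nitrogens form a chain. N1 carries the formal negative charge and the cyclopropyl group, N9 in the middle carries the formal positive charge and a methyl group, and N6 at the other end carries the second methyl group. In partner B, C4 and C7 are joined by a triple bond, and each of them carries one cyano group. Two bonds form, N6-C4 and N1-C7, and they close a five-membered ring of N1, N9, N6, C4 and C7. N6-N9 drops to a single bond, and the triple bond between C4 and C7 becomes the double bond of the ring. All of this can be read from the drawing. The height of the climb and the lengths of the new bonds at the saddle point cannot.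

The forecaster reasoned that the alkyl groups on the dipole would place its occupied orbital high. It reasoned that the two cyano groups would pull the empty orbital of partner B low. The forecaster concluded that this strong frontier interaction should give a low barrier above the complex of the two partners. It expected an early transition state with both forming bonds still long. The forecaster reasoned that any difference between the two new bonds would come from the dipole alone. It thought that the negatively charged N1 should be the more nucleophilic end. It argued that N1 should lead the attack and that the neutral imine-type N6 should lag. The forecaster expected N1-C7 to be the shorter forming bond at the transition state and N6-C4 the longer one.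

The height of the climb is the first thing to settle. What follows is electronic energy at ωB97M-V/def2-TZVP on geometries from B3LYP-D3(BJ)/def2-SVP in the gas phase, with each barrier counted from the complex of the two partners, wherever nothing else is named. Keeping the structures of the saddle point and of the minima on both sides as B3LYP-D3(BJ)/def2-SVP gave them, the barrier in electronic energy above the complex of the two partners in the gas phase is 10.0 kcal/mol at B3LYP-D3(BJ)/def2-SVP, 10.1 kcal/mol at M06-2X/6-311+G(d,p), 11.2 kcal/mol at M06-2X/def2-TZVP, 10.0 kcal/mol at ωB97X-D/def2-SVP and 10.2 kcal/mol at ωB97M-V/def2-TZVP. The blind forecast of 9.0 kcal/mol for the barrier in electronic energy above the complex of the two partners at ωB97M-V/def2-TZVP//B3LYP-D3(BJ)/def2-SVP in the gas phase turned out 1.2 kcal/mol too low, which counts as a hit. The path ends in the ring, with a -55.2 kcal/mol reaction energy at ωB97M-V/def2-TZVP//B3LYP-D3(BJ)/def2-SVP in the gas phase, in electronic energy, between the minima at the two ends of the path.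

The next question is what each partner pays at the saddle point. The electronic distortion energy of partner A at B3LYP-D3(BJ)/def2-SVP in the gas phase, 10.8 kcal/mol, is smaller than that of partner B, 16.3 kcal/mol. Against this stands an electronic interaction energy of -27.0 kcal/mol between the two distorted partners at the transition state at B3LYP-D3(BJ)/def2-SVP in the gas phase. On the orbital side, the gap from the HOMO of partner A to the LUMO of partner B at B3LYP-D3(BJ)/def2-SVP, 2.1 eV, is smaller than the gap from the HOMO of partner B to the LUMO of partner A at B3LYP-D3(BJ)/def2-SVP, 8.5 eV. Electron flow between the partners comes next, and it needs a definition. The charges are IAO charges and the bond orders are of Wiberg's kind, in the IAO basis, at B3LYP-D3(BJ)/def2-SVP. In the calculation, partner A has given up 0.32 e of charge at the transition state, and partner B has taken up 0.32 e of charge at the transition state.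

The motion across the saddle point comes from its vibrations, among which the structure has a single imaginary frequency of 347i cm-1. N6-C4 makes up 81% of the stretching of the two forming bonds in the imaginary mode, and N1-C7 makes up 19% of the stretching of the two forming bonds in the imaginary mode.

The lengths need a scale. The ring at the end of the path has an N6-C4 distance of 1.41 Å at the product end of the path and an N1-C7 distance of 1.42 Å. The optimised saddle point has an N6-C4 distance of 1.94 Å at the transition state. The forecast of 2.35 Å for N6-C4 turned out 0.41 Å too long. For the other new bond the same structure has an N1-C7 distance of 2.39 Å. The forecast of 2.15 Å for N1-C7 turned out 0.24 Å too short. The blind forecast that N1-C7 would lead and be the shorter forming bond does not hold: N6-C4 is the shorter one.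

How far the forming bonds have come is the last question. The saddle point carries a bond order of 0.44 for N6-C4 and a bond order of 0.22 for N1-C7. N6-C4 has covered 40% of the way to its product bond order, and N1-C7 has covered 19% of the way to its product bond order. The two forming bonds have made 29% of their change in bond order on average. The blind forecast that the transition state would be early holds: the saddle point is early.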